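What could the forecaster see, and what not? It had the drawn structures and the list of bonds that change, with no energy, length or charge from any calculation. The step as drawn runs `C/[N:9]=[CH:6]/C.C[NH:3][CH2:2]C>>C[N:9]([C@H:6](C)[NH:3]C)[CH2:2]C`. Partner A is `C/[CH:6]=[N:9]/C`, which bears C6 and N9, and partner B is `C[CH2:2][NH:3]C`, which bears C2 and N3.

Now read the atoms. C2 carries a methyl group and is bonded to N3, which carries a methyl group and a hydrogen. C6 carries a methyl group and a hydrogen, and N9 carries a methyl group. N3-C6 forms, C2-N9 forms, C2-N3 breaks, and C6-N9 drops to a single bond. The ethyl group passes from N3 to N9, and the reacting atoms C2, N3, C6 and N9 form a ring of four atoms at the transition state.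

What would somebody make of this with structures alone? The forecaster reasoned that a carbon bonded to two partners at once would be costly. It thought that the four-membered ring would force poor orbital overlap. It reasoned that the lone pair on N3 would help its attack at C6. The forecaster judged that this help would be unable to offset the cost of a four-center carbon transfer. The forecaster inferred a figure for the barrier from that cost. The forecaster reasoned that the overall change would be close to thermoneutral. It concluded that the transition state should be central. The forecaster expected the breaking C2-N3 bond to stand stretched at the saddle point, with the forming N3-C6 bond somewhat shorter.

A sceptic starts further back. Is there one saddle point joining the two sides? The calculation locates a structure with a single imaginary frequency of 448i cm-1, and the path runs in one stage.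

How high does that structure stand? A height needs a convention, and here it is plain: unless something else is named, an energy here is an electronic energy at ωB97M-V/def2-TZVP on geometries from B3LYP-D3(BJ)/def2-SVP in the gas phase, and a barrier is counted from the separated molecules. In the calculation, on the geometries optimised at B3LYP-D3(BJ)/def2-SVP, the saddle point's and those of the minima on both sides, the barrier in electronic energy above the separated molecules in the gas phase comes to 67.0 kcal/mol at B3LYP-D3(BJ)/def2-SVP, 74.7 kcal/mol at M06-2X/def2-TZVP and 73.4 kcal/mol at ωB97M-V/def2-TZVP. The blind forecast of 56.0 kcal/mol for the barrier in electronic energy above the separated molecules at ωB97M-V/def2-TZVP//B3LYP-D3(BJ)/def2-SVP in the gas phase came out 17.4 kcal/mol too low.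

Where does that energy go? Each molecule has to reach the geometry of the saddle point, and the two then interact. The bill opens with 61.6 kcal/mol of electronic energy to distort partner A into its transition-state shape at B3LYP-D3(BJ)/def2-SVP in the gas phase. Next comes 58.1 kcal/mol of electronic energy to distort partner B into its transition-state shape at B3LYP-D3(BJ)/def2-SVP in the gas phase. Against these stands an electronic interaction energy of -52.6 kcal/mol between the two distorted partners at the transition state at B3LYP-D3(BJ)/def2-SVP in the gas phase.

What, then, is that geometry? Take the bond that breaks. It starts out with C2-N3 measuring 1.45 Å at the reactant end of the path. The optimised saddle point has C2-N3 measuring 2.03 Å at the transition state. The forecast of 2.05 Å for C2-N3 came out 0.02 Å too long, which counts as a hit.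

The same question goes to the bond between N3 and C6. The path ends with N3-C6 measuring 1.46 Å at the product end of the path, and the saddle point has N3-C6 measuring 1.48 Å at the transition state. The forecast of 1.95 Å for N3-C6 came out 0.47 Å too long.

One bond remains, the one between C2 and N9. The computed structure gives C2-N9 measuring 2.31 Å, and the path ends with C2-N9 measuring 1.46 Å at the product end of the path.

Which motions carry the system across the saddle point? The imaginary mode can be asked directly. C2-N3 makes up 69% of the stretching of the three forming and breaking bonds in the imaginary mode. C2-N9 makes up 29% of the stretching of the three forming and breaking bonds in the imaginary mode. N3-C6 makes up 2% of the stretching of the three forming and breaking bonds in the imaginary mode.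

Distances and motions leave one matter open, the position of the saddle point between the two ends. Another measure is needed for that. Charges are IAO charges and bond orders are Wiberg bond orders in the IAO basis, at B3LYP-D3(BJ)/def2-SVP.

Which way does charge run between the partners? Among the orbitals, the gap from the HOMO of partner A to the LUMO of partner B at B3LYP-D3(BJ)/def2-SVP, 8.3 eV, is larger than the gap from the HOMO of partner B to the LUMO of partner A at B3LYP-D3(BJ)/def2-SVP, 6.0 eV. Partner A has taken up 0.33 e of charge at the transition state, and partner B has given up 0.33 e of charge at the transition state.

What has happened to the bonds themselves? The optimised structure has an N3-C6 bond order of 0.93 at the transition state, a C2-N3 bond order of 0.45 and a C2-N9 bond order of 0.37. The bond drawn double in partner A shows a C6-N9 bond order of 1.09.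

Reckoned as progress, N3-C6 stands at 93% of its change in bond order. C2-N3 stands at 57% of its change in bond order, and C2-N9 stands at 38% of its change in bond order.

Where does that place the saddle point? The three forming and breaking bonds have made 62% of their change in bond order on average. The blind forecast that the transition state would be central does not hold: the saddle point is late.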